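Student: When someone quotes the barrier of this cycloaddition, what number do they mean?

Start from the structures as drawn. The diene `[CH2:8]=[CH:4]/[CH:1]=[CH:3]/OC(C)=O` carries an acetoxy group on C3, while C8 at the other end is a plain methylene carbon. The partner `C[N:9]=[O:5]` has a methyl group on N9, and O5 bears nothing else. In the product `CC(=O)O[C@H:3]1[CH:1]=[CH:4][CH2:8][O:5][N:9]1C` a ring has closed. C3-N9 forms and C8-O5 forms. C3-C1 drops to a single bond, C4-C8 drops to a single bond, N9-O5 drops to a single bond, and C1-C4 rises to a double bond. The acetoxy carbon ends up next to nitrogen. At the saddle point the reacting atoms form a ring of six atoms, in the exo arrangement.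

Before any number, a forecast made from the structures alone. The forecaster reasoned that the nitrogen-oxygen pi bond is weak and low-lying, so that the climb should stay below that of an all-carbon cycloaddition with a plain alkene. It thought that the alkyl group on nitrogen would make the partner less reactive than an acyl analogue, and that the diene would pay a small price to reach its reactive shape. For the reaction energy the forecaster argued that two pi bonds become two sigma bonds. It expected the weak nitrogen-oxygen single bond that remains to limit the release.

Now a convention is needed: what follows is electronic energy at ωB97M-V/def2-TZVP on geometries from B3LYP-D3(BJ)/def2-SVP in the gas phase wherever nothing else is named, with each barrier counted from the separated molecules. For this saddle point the calculation finds a barrier in electronic energy above the separated molecules at ωB97M-V/def2-TZVP//B3LYP-D3(BJ)/def2-SVP in the gas phase that comes to 20.2 kcal/mol. The blind forecast of 16.0 kcal/mol for the barrier in electronic energy above the separated molecules at ωB97M-V/def2-TZVP//B3LYP-D3(BJ)/def2-SVP in the gas phase came out 4.2 kcal/mol too low. On the product side, the blind forecast of -25.0 kcal/mol for the reaction energy in electronic energy between the separate, relaxed molecules of the two sides at ωB97M-V/def2-TZVP//B3LYP-D3(BJ)/def2-SVP in the gas phase came out 13.2 kcal/mol too high.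

That is one answer to your question among several. Keeping the structures of the saddle point and of the minima on both sides as B3LYP-D3(BJ)/def2-SVP gave them, the barrier in electronic energy above the separated molecules in the gas phase is 10.1 kcal/mol at B3LYP-D3(BJ)/def2-SVP, 10.1 kcal/mol at B3LYP-D3(BJ)/6-31G(d), 18.5 kcal/mol at M06-2X/6-311+G(d,p), 13.2 kcal/mol at PBE0-D3(BJ)/def2-TZVP and 20.2 kcal/mol at ωB97M-V/def2-TZVP. Counted against the geometry's own level, going from B3LYP-D3(BJ)/def2-SVP to B3LYP-D3(BJ)/6-31G(d)//B3LYP-D3(BJ)/def2-SVP, in electronic energy in the gas phase, moves the barrier, counted from the separated molecules, by 0.0 kcal/mol, which counts as about the same. With another functional, going from B3LYP-D3(BJ)/def2-SVP to PBE0-D3(BJ)/def2-TZVP//B3LYP-D3(BJ)/def2-SVP, in electronic energy in the gas phase, raises the barrier, counted from the separated molecules, by 3.1 kcal/mol. Finally, going from B3LYP-D3(BJ)/def2-SVP to M06-2X/6-311+G(d,p)//B3LYP-D3(BJ)/def2-SVP, in electronic energy in the gas phase, raises the barrier, counted from the separated molecules, by 8.4 kcal/mol.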